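Bonds to make and break in `F[C:9]F.F[C:6]1=[CH:3]CCCC1>>F[C:9]1(F)[C@:6]2(F)CCCC[C@H:3]12`: C9-C6 and C9-C3 form, and C6-C3 drops to a single bond. The step drawn here, read from left to right, is an addition of a singlet carbene to an alkene (cyclopropanation).

Left side: two separate molecules. The carbene is `F[C:9]F`, difluorocarbene: one carbon, C9, carrying two fluorines and bonded to nothing else, neutral as drawn. Its partner is `F[C:6]1=[CH:3]CCCC1`, a fluorinated cyclohexene: a six-membered carbon ring holding one double bond. That double bond is C6-C3; C6 bears a fluorine and C3 bears a hydrogen. Right side: one molecule, `F[C:9]1(F)[C@H:3]2CCCC[C@:6]21F`. It is bicyclic, a three-membered ring fused to a six-membered ring, with three fluorines in all. C9, C6 and C3 are the atoms of the new ring, and C6-C3 is the edge that the two rings share. C9 has four bonds here where it had two on the left, and both new ones run to the two ends of the old double bond. C6 is now a ring-fusion carbon bearing fluorine, and C3 a ring-fusion carbon bearing hydrogen. Both are drawn as stereocentres in the product.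

Throughout this class two molecules become one; for both reaction energies the reactant side's energy is taken off the product side's: a difference between the separate, relaxed molecules of the two sides; the geometries, the harmonic frequencies and the energies all come from one level, B3LYP-D3(BJ)/def2-SVP in the gas phase; free energies are for ideal gases at 298.15 K, each species at 1 atm. This step's reaction energy: -48.1 kcal/mol in electronic energy, -31.5 kcal/mol in free energy; the correction is +16.6 kcal/mol. Two molecules end as one, so free motion has turned into vibration: the entropy term alone comes to +13.7 kcal/mol; the rest of the correction, +2.9 kcal/mol, is zero-point energy and thermal enthalpy. Over all 22,021 computed steps in which two molecules become one, whatever their class, none larger than 28 non-hydrogen atoms, the corrections have their median at +18.1 kcal/mol; +16.1 kcal/mol to +19.7 kcal/mol holds four in five; where no class is known, add 18.1 kcal/mol to the electronic reaction energy and keep a margin of 2.0 kcal/mol. That margin comes from the classes counted, most of them cycloadditions, and does not hold for every class: many steps that join two molecules add only about 15 kcal/mol. Counting this class alone, 134 steps give a median correction of +16.7 kcal/mol, four in five between +16.1 kcal/mol and +17.2 kcal/mol; this step lies inside that range. The class's rule gives a further step's reaction energy in free energy as its electronic reaction energy plus 16.7 kcal/mol, give or take 0.6 kcal/mol, as far as that range reaches from the median; such a margin covers the correction alone and says nothing of how accurate either reaction energy is. For this step the coarser estimate is -30.0 kcal/mol, the computed value -31.5 kcal/mol: 1.5 kcal/mol away, inside the coarser rule's margin of 2.0 kcal/mol. The class's rule on this step: -48.1 kcal/mol plus 16.7 kcal/mol gives -31.4 kcal/mol, 0.1 kcal/mol from the computed -31.5 kcal/mol, inside the class's margin of 0.6 kcal/mol; here the class's rule comes nearer.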